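"Which of all these numbers is the barrier of this step?" Let us start with the bonds, in the reaction `Cl[C:5]#[N+:3][O-:2].CS[C:1]1=[CH:6]C(=O)CCC1>>CS[C@@:1]12CCCC(=O)[C@@H:6]1[O:2][N:3]=[C:5]2Cl`. C5-C1 forms and O2-C6 forms. C1-C6 drops to a single bond, and C5-N3 is drawn triple on the left and double on the right. The chlorine stays on C5, the methylthio group stays on C1, and the product carries a new five-membered ring fused to the six-membered one.

The step drawn here, read from left to right, is a 1,3-dipolar cycloaddition of a nitrile oxide to an alkene.

Now your question splits into three. How high is the climb to the saddle point? How does that height depend on the kind of energy we quote? And how does it depend on the place where the count begins?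

We need a convention: unless something else is named, barriers are counted from the separated molecules and given in electronic energy, in the gas phase, at ωB97M-V/def2-TZVP//B3LYP-D3(BJ)/def2-SVP. In the calculation, the step has a barrier that comes to 16.5 kcal/mol in electronic energy above the separated molecules at ωB97M-V/def2-TZVP//B3LYP-D3(BJ)/def2-SVP in the gas phase.

Now go through the kinds of energy, one at a time. Zero-point energy comes in next, and the step then has a barrier that comes to 17.1 kcal/mol in electronic energy with zero-point energy above the separated molecules at ωB97M-V/def2-TZVP//B3LYP-D3(BJ)/def2-SVP in the gas phase.

The enthalpy of activation is the difference in enthalpy between the saddle point and the starting point of the count. Here the calculation arrives at a barrier that comes to 16.3 kcal/mol in enthalpy above the separated molecules at ωB97M-V/def2-TZVP//B3LYP-D3(BJ)/def2-SVP in the gas phase.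

Free energy is the next kind, and it brings a barrier that comes to 30.9 kcal/mol in free energy (harmonic, 1 atm) above the separated molecules at ωB97M-V/def2-TZVP//B3LYP-D3(BJ)/def2-SVP in the gas phase. Treating the low modes after Grimme gives a barrier that comes to 30.2 kcal/mol in free energy (low modes after Grimme, 1 atm) above the separated molecules at ωB97M-V/def2-TZVP//B3LYP-D3(BJ)/def2-SVP in the gas phase. With that treatment kept and the standard state changed, the step has a barrier that comes to 28.3 kcal/mol in free energy (low modes after Grimme, 1 M) above the separated molecules at ωB97M-V/def2-TZVP//B3LYP-D3(BJ)/def2-SVP in the gas phase. Its harmonic counterpart is a barrier that comes to 29.0 kcal/mol in free energy (harmonic, 1 M) above the separated molecules at ωB97M-V/def2-TZVP//B3LYP-D3(BJ)/def2-SVP in the gas phase.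

All of these start from the separated molecules. But the two partners also form a complex, and that minimum at the reactant end of the path is a starting point of its own. Counting from there, the calculation yields a barrier that comes to 23.6 kcal/mol in electronic energy above the complex of the two partners at ωB97M-V/def2-TZVP//B3LYP-D3(BJ)/def2-SVP in the gas phase. The same start in free energy yields a barrier that comes to 25.6 kcal/mol in free energy (low modes after Grimme, 1 M) above the complex of the two partners at ωB97M-V/def2-TZVP//B3LYP-D3(BJ)/def2-SVP in the gas phase.

How far apart do the two zeros lie? Counted from the complex of the two partners the barrier in electronic energy at B3LYP-D3(BJ)/def2-SVP in the gas phase is 8.9 kcal/mol higher than counted from the separated molecules. The depth of the complex is no sharp number here: in a double-zeta basis close partners borrow each other's basis functions, and that lowers both the complex and the transition state by a few kcal/mol against the separated molecules.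

Last, where does the step lead? The path has a reaction energy that comes to -32.2 kcal/mol in electronic energy between the minima at the two ends of the path at B3LYP-D3(BJ)/def2-SVP in the gas phase.

It also has a reaction energy that comes to -41.9 kcal/mol in electronic energy between the minima at the two ends of the path at ωB97M-V/def2-TZVP//B3LYP-D3(BJ)/def2-SVP in the gas phase.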